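Put yourself in the seat of somebody who sees only the drawn structures. The forecaster thought at once of a ring: it pictured two molecules that would trade their bonds around six atoms with nothing to help them.

Let me set the structures before you. The reactants are `C=[CH2:4]` and `[H]/[N:2]=[C:8](\N)[CH3:6]`. The products are `C=[CH:4][NH:2][C:8](N)=[CH2:6]` and `[H][H]`. Read the drawings side by side. N2-C4 forms. H6-H4 forms. C4-H4 breaks, and C6-H6 breaks. C8-N2 drops to a single bond, and C6-C8 rises to a double bond. The reacting atoms close a ring of six.

What did the forecaster make of the cost? The forecaster reasoned that a vinylic carbon-hydrogen bond should be strong and unpolarised. It thought that the methyl hydrogen would get only mild help from the neighbouring carbon-nitrogen double bond. The forecaster argued that the nitrogen lone pair would have to attack an alkene carbon with no withdrawing group on it. It reasoned that the new bond between the two hydrogens could not repay anything until both had stretched away from their carbons. The forecaster held that the amino group on C8 might help slightly and that a six-membered ring should be comfortable. From all this it expected a very high barrier.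

And the look of the transition state? The forecaster judged that the product side would be the weaker side of the exchange. It concluded that the saddle point should therefore be late. The forecaster expected both carbon-hydrogen bonds to be stretched past the middle of their breaking. It guessed that the vinylic one would come out a touch longer than the methyl one.

Now to the calculation, geometry before energy. At the saddle point the calculation gives H6-H4 at 1.02 Å and N2-C4 at 1.50 Å and C4-H4 at 1.42 Å and C6-H6 at 1.42 Å at the transition state. How do the two breaking bonds stand to each other? C4-H4 at the transition state, 1.42 Å, and C6-H6, 1.42 Å, are about the same.

Lengths are one gauge; bond orders are another, and you need to know what the word means here: by bond order is meant the Wiberg bond order in the IAO basis, by charge the IAO charge, at B3LYP-D3(BJ)/def2-SVP on the data set's geometries. On the two forming bonds, the bond order of N2-C4 at the transition state, 0.92, is larger than that of H6-H4, 0.38. On the two breaking bonds, the bond order of C4-H4 at the transition state, 0.46, and that of C6-H6, 0.45, are about the same. How far has each bond come? N2-C4 has made 81% of its change in bond order at the transition state, and H6-H4 has made 38% of its change in bond order. For the bonds to hydrogen, C4-H4 has made 52% of its change in bond order, and C6-H6 has made 53% of its change in bond order. Over the whole set, the four forming and breaking bonds have made 56% of their change in bond order on average. The calculation also gives a synchronicity of 0.85 at the transition state.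

Now you need the energies, and a convention for them: energies are given in electronic energy at B3LYP-D3/TZVP in the gas phase, unless something else is named, and a barrier is counted from the separate reactants, each as the data set optimised it on its own. The energies are the RGD1 data set's own, at B3LYP-D3/TZVP; the set assigned the saddle point to this reaction with a trained classifier and reports no path followed from it at a DFT level; bond orders and charges are ours, at B3LYP-D3(BJ)/def2-SVP on the data set's geometries. How high is the climb? The calculation gives a barrier of 77.3 kcal/mol in electronic energy at B3LYP-D3/TZVP in the gas phase (above the separate reactants, each as the data set optimised it on its own). Between the two sides it gives a reaction energy of 22.4 kcal/mol in electronic energy at B3LYP-D3/TZVP in the gas phase (between the molecules of the two sides, each as the data set optimised it on its own). For the way back it gives a reverse barrier of 55.0 kcal/mol in electronic energy at B3LYP-D3/TZVP in the gas phase (above the separate products, each as the data set optimised it on its own).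

That leaves the verdicts, guess by guess. On the height: the blind forecast of 75.0 kcal/mol for the barrier in electronic energy at B3LYP-D3/TZVP in the gas phase (above the separate reactants, each as the data set optimised it on its own) came out 2.3 kcal/mol too low. On where the saddle point lies between the two sides: the blind forecast that the transition state would be late does not hold: the saddle point is central. On the vinylic bond: the blind forecast of 1.45 Å for C4-H4 at the transition state came out 0.03 Å too long, which counts as a hit. On the methyl bond: the forecast of 1.42 Å for C6-H6 came out exactly right, which counts as a hit.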